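`CC(=O)c1ccc([C:1]2=[CH:7][C:8](=O)[C@@H:6]2C)cc1>>CC(=O)c1ccc(/[C:1]([CH:7]=[C:8]=O)=[CH:6]\C)cc1`

`CO[C:1]1=[CH:7][C:8](=O)[C@H:6]1C>>CO/[C:1]([CH:7]=[C:8]=O)=[CH:6]\C`

Each of the two reactions drawn here, read from left to right, is an electrocyclic ring opening of a cyclobutenone to a vinylketene.

The core is the same in the 4-acetylphenyl member and the methoxy member: a four-membered carbon ring that holds a ketone and one carbon-carbon double bond. Going round the ring, the atoms run C1, C7, C8, C6. C8 is the carbonyl carbon, C7 carries one hydrogen, and C6 carries one hydrogen and a methyl group and is a stereocentre. The bond changes are also shared. The ring opens at C8-C6, which breaks, and no new bond forms between atoms that were apart. C7-C1 drops to a single bond. C8-C7 rises to a double bond, and C1-C6 rises to a double bond. The one group that differs stands on C1. In the 4-acetylphenyl member, C1 bears a benzene ring with an acetyl group at the para position, and that acetyl group takes no part in the bond changes. In the methoxy member, C1 bears the oxygen of a methoxy group. C1 stays bonded to C6 and C7, and it is the direct neighbour of C6, one end of the bond that breaks. Each product is an open chain. C8 ends as the ketene carbon, double-bonded to its oxygen and to C7, while C6 is now an alkene carbon that still carries its methyl group and is no longer a stereocentre.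

The kind of energy and the level stay the same throughout: electronic energy, at B3LYP-D3(BJ)/def2-SVP; the two barriers have the same kind of zero: the reactant at its lowest located minimum; no structure is optimised anew in the solvent model: the geometries are the gas-phase ones; which barrier is the lower is said only for gaps over 1.0 kcal/mol.

The barriers in the gas phase are 25.1 kcal/mol for the 4-acetylphenyl member and 23.8 kcal/mol for the methoxy member: the methoxy member has the lower barrier, by 1.3 kcal/mol.

In a conductor-like polarizable continuum model of toluene the calculation gives 26.2 kcal/mol for the 4-acetylphenyl member and 25.0 kcal/mol for the methoxy member; the gap is 1.2 kcal/mol, and the lower barrier is the methoxy member's.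

The 4-acetylphenyl member's barrier moves by +1.1 kcal/mol from the gas phase to the conductor-like model of toluene, the methoxy member's by +1.2 kcal/mol: the gap (the methoxy member's barrier less the 4-acetylphenyl member's) goes from -1.3 kcal/mol to -1.2 kcal/mol and so moves by 0.1 kcal/mol.

Across 350 counted pairs of 307 reactions in this class, the median size of a barrier's move is 0.8 kcal/mol, that of a gap's move 0.2 kcal/mol; 0.4 kcal/mol or less is the move of eight gaps in ten; the order that is called in the gas phase, in 237 pairs, stands in the conductor-like model of toluene in 224, is turned round in none and is too close to call in 13; this pair is one of those counted.

Should a further pair of this class come up, the gap in the gas phase carries over to the conductor-like model of toluene as it is, within 0.4 kcal/mol in eight cases of ten; the barriers themselves move at least twice as far: 0.8 kcal/mol in the median against 0.2 kcal/mol; these numbers leave aside how near the continuum model comes to the truth.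

This pair's own move of the gap, 0.1 kcal/mol, lies within the 0.4 kcal/mol that covers eight cases of ten; the methoxy member has the lower barrier in the gas phase and in the conductor-like model of toluene alike: the order holds.

How often such an estimate holds was counted on some computed cases of the class; for further cases it may hold less often.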